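Notes to self on this step. Groups first. The three-nitrogen partner is `CC(=O)[N-:7]/[N+:8](C)=[N:9]/C`: N7 carries the acetyl group and a formal minus charge, N8 in the middle of the chain carries a methyl group and a formal plus charge, and N9, double-bonded to N8, carries a methyl group of its own. The other partner is `COC[CH:2]=[CH2:3]`: C2 carries the methoxymethyl group and one hydrogen, and C3 is the methylene end of the carbon-carbon double bond. The ether oxygen stands one carbon away from C2, outside the reacting atoms.

The whole step as drawn is `CC(=O)[N-:7]/[N+:8](C)=[N:9]/C.COC[CH:2]=[CH2:3]>>COC[C@H:2]1[N:9](C)[N:8](C)[N:7](C(C)=O)[CH2:3]1`. Read it across. The chain has two ends, N7 and N9, and the alkene has two carbons, so each end of the chain takes one carbon. Which end takes which? The product answers: N9 is bonded to C2 and N7 is bonded to C3. The methyl-bearing end nitrogen ends up beside the carbon with the methoxymethyl group, and the acetyl-bearing nitrogen ends up beside the methylene. Two bonds form, N9-C2 and N7-C3. N9-N8 drops to a single bond. C2-C3 drops to a single bond. The product, `COC[C@@H:2]1[CH2:3][N:7](C(C)=O)[N:8](C)[N:9]1C`, has a five-membered ring running C2, N9, N8, N7, C3 and back to C2. All three nitrogens in it are neutral as drawn, each with three single bonds, and each still has its group: acetyl on N7, methyl on N8, methyl on N9.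

How high is the pass between these two ends? The saddle point of this step is endo in shape.

Energies are electronic, at B3LYP-D3(BJ)/def2-SVP; the barrier is counted from the complex of the two partners; each number in a solvent rests on single points at the gas-phase geometries and is set against the gas phase; 0.5 kcal/mol or less counts as about the same. For this endo saddle point the calculation gives a barrier of 14.5 kcal/mol in the gas phase. For acetonitrile, the conductor-like model raises the barrier by 1.8 kcal/mol; SMD raises it by 1.9 kcal/mol. For toluene, the conductor-like model raises the barrier by 1.0 kcal/mol; SMD raises it by 0.6 kcal/mol. Of the two solvents in the conductor-like model, acetonitrile gives the higher barrier, by 0.8 kcal/mol. By charge is meant the IAO charge. The labelled atoms are N7, N8 and N9 of the chain and C2 and C3 of the alkene; at them N9-C2 forms, N7-C3 forms, N9-N8 drops to a single bond and C2-C3 drops to a single bond. Signs aside, the labelled atoms bear 0.29 e less charge at the transition state than at the reactant end of the path. Take 100 steps computed alike whose labelled atoms bear over 0.10 e less charge, signs aside, at the transition state: acetonitrile in the conductor-like model lowers the barrier in 31 of them, leaves it about the same in 35 and raises it in 34; this step is among the 34 with the higher barrier; in SMD acetonitrile raises this step's barrier.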